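The bonds that have to be made and changed carry their atom labels in `C[c:5]1[n:7][nH][c:4](O)[cH:8]1>>C[C:5]1=[CH:8][C:4]2(O)N[N:7]12`. The steps of one class all share one pattern of changing bonds between the same elements; in this step a carbon-nitrogen bond forms, an aromatic carbon-carbon bond becomes a double bond, an aromatic carbon-carbon bond becomes a single bond, two aromatic carbon-nitrogen bonds become single bonds and an aromatic nitrogen-nitrogen bond becomes a single bond; the members are steps that start from one molecule, taken from two public data sets and computed anew. The class takes in which changing bonds share an atom and leaves out all else in a structure; in size the members go up to 10 non-hydrogen atoms. The reactant is a pyrazole, a five-membered aromatic ring with two adjacent nitrogen atoms. In that ring C4 carries a hydroxyl group and is bonded to C8 and to the nitrogen bearing hydrogen; C5 carries a methyl group and is bonded to C8 and N7; C8 carries one hydrogen; N7 carries no substituent and is bonded to the other ring nitrogen. C4 and N7 are unbonded in the reactant: the ring links them through the nitrogen bearing hydrogen on one side and through C8 and C5 on the other. C4-N7 forms across the ring. C4-C8 drops to a single bond, C5-C8 rises to a double bond, and C5-N7 drops to a single bond. The product is bicyclic: the new bond C4-N7 is shared by a three-membered ring, closed by the nitrogen bearing hydrogen, and a four-membered ring that holds C5 and C8. C4 now bears four single bonds, one of them to the hydroxyl oxygen, and N7 bears three, all within the rings. Both barriers count from the minimum at the reactant end of the path, at B3LYP-D3(BJ)/def2-SVP in the gas phase, with geometries and harmonic frequencies of that level; in this class one molecule passes through the saddle point. A barrier with zero-point energy is the electronic barrier plus the change in the energy that vibrations retain at absolute zero. With zero-point energy the barrier of this step reads 91.1 kcal/mol, in electronic energy 93.6 kcal/mol: they differ by the correction, -2.5 kcal/mol. Four in five of 54 counted steps of the class show a correction from -3.4 kcal/mol to -2.2 kcal/mol, median -2.9 kcal/mol; this step's correction lies inside that range. Taking 2.9 kcal/mol off the electronic barrier of each of these steps gave the one with zero-point energy to within 0.7 kcal/mol in at least four cases in five: the margin to keep. Here: 90.7 kcal/mol with the median correction, 91.1 kcal/mol by the calculation: 0.4 kcal/mol apart, inside the margin.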